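Groups around the reacting atoms, as drawn: `COCc1cc[c:3]([O:1][C:5](OC)=[S:4])cc1>>COCc1cc[c:3]([S:4][C:5](OC)=[O:1])cc1`. On the left, C3 is a ring carbon of a benzene ring, and the ring position opposite C3 carries a methoxymethyl group. O1 links C3 to C5. C5 holds three heteroatoms: O1, S4 through a double bond, and the oxygen of a methoxy group. On the right, S4 is the link to the ring, and C5 holds O1 through a double bond. The methoxy group on C5 and the methoxymethyl group on the ring look the same at both ends.

Which bonds have to change? C3-S4 forms and C3-O1 breaks. In the same step, O1-C5 rises to a double bond and C5-S4 drops to a single bond. The step drawn here, read from left to right, is a 1,3 shift of an aryl group from oxygen to sulfur in O-aryl thiono compounds.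

Open questions for these notes. How high is the saddle point between the two ends? From which minimum does the count start? What happens to the number when the structures stay fixed and the level of theory changes?

For all that follows, energies are given in electronic energy at ωB97M-V/def2-TZVP//B3LYP-D3(BJ)/def2-SVP in the gas phase and a barrier is counted from the reactant at its lowest located minimum, unless something else is named. On that convention, the calculation assigns this step a 45.8 kcal/mol barrier in electronic energy above the reactant at its lowest located minimum at ωB97M-V/def2-TZVP//B3LYP-D3(BJ)/def2-SVP in the gas phase.

Now the starting point. Only one molecule goes in, so there are no separated partners to count from. Two zeros remain: the reactant at its lowest located minimum, and the minimum that sits at the reactant end of the path. The same saddle point comes with a 42.0 kcal/mol barrier in electronic energy above the minimum at the reactant end of the path at ωB97M-V/def2-TZVP//B3LYP-D3(BJ)/def2-SVP in the gas phase.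

Next, the level of theory, keeping the geometries untouched. Level after level on the same structures (the saddle point and the minima on both sides, from B3LYP-D3(BJ)/def2-SVP), the barrier in electronic energy above the reactant at its lowest located minimum in the gas phase reads 44.3 kcal/mol at B3LYP-D3(BJ)/def2-SVP, 49.1 kcal/mol at M06-2X/6-31G(d), 48.3 kcal/mol at M06-2X/def2-TZVP, 43.0 kcal/mol at PBE0-D3(BJ)/def2-TZVP and 45.8 kcal/mol at ωB97M-V/def2-TZVP.

Now the shifts, one at a time, each measured from the level that produced the geometries. First, set against B3LYP-D3(BJ)/def2-SVP, M06-2X/6-31G(d)//B3LYP-D3(BJ)/def2-SVP raises the barrier, counted from the reactant at its lowest located minimum, by 4.8 kcal/mol; both barriers are in electronic energy in the gas phase. Next, set against B3LYP-D3(BJ)/def2-SVP, M06-2X/def2-TZVP//B3LYP-D3(BJ)/def2-SVP raises the barrier, counted from the reactant at its lowest located minimum, by 4.0 kcal/mol; both barriers are in electronic energy in the gas phase. Last, set against B3LYP-D3(BJ)/def2-SVP, PBE0-D3(BJ)/def2-TZVP//B3LYP-D3(BJ)/def2-SVP lowers the barrier, counted from the reactant at its lowest located minimum, by 1.3 kcal/mol; both barriers are in electronic energy in the gas phase.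

Where does the step lead? At the far end, S4 carries the ring and O1 is the doubly bonded atom on C5.

The step has a reaction energy that comes to -18.5 kcal/mol in electronic energy between the minima at the two ends of the path at ωB97M-V/def2-TZVP//B3LYP-D3(BJ)/def2-SVP in the gas phase.

The path shows a reaction energy that comes to -16.5 kcal/mol in electronic energy between the minima at the two ends of the path at B3LYP-D3(BJ)/def2-SVP in the gas phase.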